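Let's start at the board with what sits on the reacting atoms in `CC/[CH:2]=[N+:1](/C)[O-:7].C/[CH:3]=[CH:9]/C(F)(F)F>>CC[C@H:2]1[N:1](C)[O:7][C@@H:3](C)[C@@H:9]1C(F)(F)F`. C2 carries an ethyl group and one hydrogen, and its neighbour N1 carries a methyl group and O7, which bears the negative formal charge. On the other partner, C3 carries a methyl group and C9 the trifluoromethyl group. The step drawn here, read from left to right, is a 1,3-dipolar cycloaddition of a nitrone to an alkene. C2-C9 forms and O7-C3 forms, and the product ring holds five atoms: N1, C2, C9, C3 and O7.

What would we expect from these structures alone? The forecaster reasoned that the trifluoromethyl group would lower the alkene's empty orbital. It reasoned that the nitrone carbon would pair naturally with C9, which it took, probably mistakenly, for the more electron-poor end; in this alkene that end is more likely C3. In the forecaster's view, that match should help the barrier, and the substituents on both partners should push it back up. The forecaster reasoned that two new single bonds in place of two pi bonds would make the reaction energy negative. It thought the adjacent substituents on the new ring would temper that.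

Before we write anything down, energies are given in electronic energy at ωB97M-V/def2-TZVP//B3LYP-D3(BJ)/def2-SVP in the gas phase and a barrier is counted from the separated molecules, unless something else is named. We begin with the bare electronic energy, where the calculation finds a barrier that comes to 10.2 kcal/mol above the separated molecules, in electronic energy at ωB97M-V/def2-TZVP//B3LYP-D3(BJ)/def2-SVP in the gas phase. The blind forecast of 15.0 kcal/mol for the barrier in electronic energy above the separated molecules at ωB97M-V/def2-TZVP//B3LYP-D3(BJ)/def2-SVP in the gas phase proved 4.8 kcal/mol too high.

Now we walk through the kinds of energy at this one saddle point. Next on the board is a barrier that comes to 11.6 kcal/mol above the separated molecules, in electronic energy with zero-point energy at ωB97M-V/def2-TZVP//B3LYP-D3(BJ)/def2-SVP in the gas phase. Then comes a barrier that comes to 10.9 kcal/mol above the separated molecules, in enthalpy at ωB97M-V/def2-TZVP//B3LYP-D3(BJ)/def2-SVP in the gas phase. The free energy of activation is the gap in free energy between the saddle point and the starting state, the quantity that fixes a rate constant. For this step we write a barrier that comes to 25.1 kcal/mol above the separated molecules, in free energy (harmonic, 1 atm) at ωB97M-V/def2-TZVP//B3LYP-D3(BJ)/def2-SVP in the gas phase. Turning to the low modes, we have a barrier that comes to 25.7 kcal/mol above the separated molecules, in free energy (low modes after Grimme, 1 atm) at ωB97M-V/def2-TZVP//B3LYP-D3(BJ)/def2-SVP in the gas phase. The standard state is the next thing to change, and here we have a barrier that comes to 23.2 kcal/mol above the separated molecules, in free energy (harmonic, 1 M) at ωB97M-V/def2-TZVP//B3LYP-D3(BJ)/def2-SVP in the gas phase. With the low modes treated as before, the step stands at a barrier that comes to 23.8 kcal/mol above the separated molecules, in free energy (low modes after Grimme, 1 M) at ωB97M-V/def2-TZVP//B3LYP-D3(BJ)/def2-SVP in the gas phase.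

So far every count has started from the separated molecules. A second starting point gives a barrier that comes to 17.8 kcal/mol above the complex of the two partners, in electronic energy at ωB97M-V/def2-TZVP//B3LYP-D3(BJ)/def2-SVP in the gas phase. Its partner with the low modes treated as above is a barrier that comes to 19.8 kcal/mol above the complex of the two partners, in free energy (low modes after Grimme, 1 atm) at ωB97M-V/def2-TZVP//B3LYP-D3(BJ)/def2-SVP in the gas phase.

Where does the step lead? We find a reaction energy of -36.0 kcal/mol between the separate, relaxed molecules of the two sides, in electronic energy at ωB97M-V/def2-TZVP//B3LYP-D3(BJ)/def2-SVP in the gas phase. The blind forecast of -27.0 kcal/mol for the reaction energy in electronic energy between the separate, relaxed molecules of the two sides at ωB97M-V/def2-TZVP//B3LYP-D3(BJ)/def2-SVP in the gas phase proved 9.0 kcal/mol too high. The path shows a reaction energy of -28.3 kcal/mol between the minima at the two ends of the path, in electronic energy at ωB97M-V/def2-TZVP//B3LYP-D3(BJ)/def2-SVP in the gas phase. We also note a reaction energy of -22.5 kcal/mol between the minima at the two ends of the path, in electronic energy at B3LYP-D3(BJ)/def2-SVP in the gas phase.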